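`Br[C:8]#[N+:6][O-:7].C[C:4](C)=[CH:5]C=O`

Bromine sits on C8 of the nitrile oxide, next to N6, and two methyl groups sit on C4 of the alkene, while its neighbour C5 bears a hydrogen and the aldehyde group: `Br[C:8]#[N+:6][O-:7].C[C:4](C)=[CH:5]C=O>>C[C:4]1(C)[O:7][N:6]=[C:8](Br)[C@H:5]1C=O`. The step drawn here, read from left to right, is a 1,3-dipolar cycloaddition of a nitrile oxide to an alkene. The nitrile oxide `[O-:7][N+:6]#[C:8]Br` is an unbranched chain of bromine, C8, N6 and O7. C8 is triply bonded to N6, N6 carries a formal positive charge, and O7, singly bonded to N6, carries a formal negative charge. C8 and O7 are the two ends of the three-atom unit that reacts. The alkene `C[C:4](C)=[CH:5]C=O` is an aldehyde whose carbon-carbon double bond, C5-C4, is attached through C5 to the carbonyl carbon. C4 carries no hydrogen and C5 carries one. The aldehyde group has no bond on the list of changes and stands unaltered in the product. Two bonds form. C8-C5 joins the carbon of the nitrile oxide to the alkene carbon that bears the aldehyde group, and O7-C4 joins the oxygen of the nitrile oxide to the alkene carbon that bears the two methyl groups. C8-N6 drops to a double bond and C5-C4 drops to a single bond. O7-N6 is drawn as a single bond on both sides of the arrow. At the saddle point the reacting atoms form a ring of five atoms. The product `C[C:4]1(C)[O:7][N:6]=[C:8](Br)[C@H:5]1C=O` has no formal charge on any atom as drawn and holds a new five-membered ring of C4, O7, N6, C8 and C5: C4 now bears O7 and both methyl groups, C8 bears bromine and N6, and C5 is a stereocentre with its hydrogen and the aldehyde group. B3LYP-D3(BJ)/def2-SVP, gas phase, for energies, geometries and harmonic frequencies alike; in this class two molecules meet at the saddle point, and both barriers count from the separated molecules. The energy that vibrations keep at absolute zero, the zero-point energy, differs between starting point and saddle point: that difference is added. This reaction's barrier: 5.5 kcal/mol in electronic energy, 6.0 kcal/mol with zero-point energy; the correction is +0.5 kcal/mol. In the 1,460 reactions counted for this class the median correction is +0.8 kcal/mol, four in five from +0.2 kcal/mol to +1.2 kcal/mol. Among these reactions a correction of +0.8 kcal/mol brought the electronic barrier to the one with zero-point energy, within a margin of 0.6 kcal/mol, in at least four cases in five. This reaction's own sum, 6.3 kcal/mol, misses the computed 6.0 kcal/mol by 0.3 kcal/mol: inside the margin.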